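In `Fc1ccc(-c2cccc([C:2]3=[CH:4][C:6](=[O:9])[C:8](=[O:5])[O:1]3)c2)cc1>>Fc1ccc(-c2cccc([C:2]([CH:4]=[C:6]=[O:9])=[O:1])c2)cc1.[C-:8]#[O+:5]`, two bonds have to be broken, O1-C8 and C8-C6, and every other change lies in bonds that already exist. As drawn, from left to right, this step is a loss of carbon monoxide from a furan-2,3-dione to an alpha-oxoketene.

What do you have at the start? You have a ring of five atoms: O1, C2, C4, C6 and C8. Walk round it and you meet O1 joined to both C2 and C8, a drawn double bond between C2 and C4, and then the two carbonyl carbons side by side. C6 carries O9 and C8 carries O5, so C8 stands between C6 and the ring oxygen O1.

What sits on these atoms? C2 bears the one large substituent of the molecule, a phenyl ring, and at the meta position of that ring stands a second phenyl ring with fluorine para to the link between the two. C4 bears a single hydrogen. C6 and C8 bear their carbonyl oxygens and their ring neighbours, and nothing beyond them.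

And what do you have at the end? Two separate molecules. One is carbon monoxide, made of C8 and O5: the C8-O5 bond is a double bond in the ring carbonyl and is drawn as a triple bond in the product. The other is an open chain. In it, O1-C2 rises to a double bond, which makes C2 a ketone carbon that still holds the aryl group. C4-C2 drops to a single bond. C6-C4 rises to a double bond, and O9-C6 is drawn double on both sides, which gives the ketene end of the chain, with the hydrogen still on C4.

You now know both ends of the path. Where between them does the saddle point stand?

Energies are electronic, at B3LYP-D3(BJ)/def2-SVP in the gas phase, counted from the minimum at the reactant end of the path; how far a bond has come means the share made of its change in Wiberg bond order between the path's two ends. 28.4 kcal/mol is the barrier, +19.2 kcal/mol the reaction energy. The saddle point in numbers: O1-C8 2.07 Å (bond order 0.25) and C8-C6 2.08 Å (bond order 0.36). 67%: so far, on the mean, the two breaking bonds have come at the saddle point; over 158 steps of the class, computed alike, the median is 69%, and the middle eight tenths run from 65% to 74%: this step lies inside that span. Cut in two at their median reaction energy, +18.8 kcal/mol, these steps part so: the less uphill half has its saddle points at a median of 67%, the other half at 72%: in this class the bonds have come less far at the saddle points of the less uphill steps; this step is of the more uphill half. Over 87 classes computed alike the classes' saddle points lie at a median of 27% in the most downhill third of the classes, by their median reaction energies (-107.9 kcal/mol to -31.5 kcal/mol), of 39% in the middle third and of 51% in the third at the uphill end (-9.5 kcal/mol to +39.7 kcal/mol); this step's class, at +18.8 kcal/mol, stands in the last third; for related steps textbooks know this direction, the more downhill the earlier the saddle point, as the Hammond postulate. In 78 of every 100 steps of this step's class the bond that stands in O1-C8's place is further along at the saddle point than the one in C8-C6's, in 0 the other way round; in 22 the two are level or no call can be made; in this step O1-C8 is the further along. Eight of ten or more of the steps of this step's class keep within 5 points of its median; allow for as much on a next step of the class; less far the less uphill that next step is.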